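`CC(=O)OC[C@:3]1(C(F)(F)F)[CH2:9][C:1](=O)[O:5]1>>CC(=O)OC[C:3](C(F)(F)F)=[O:5].O=[C:1]=[CH2:9]`

`COC(=O)c1ccc([C@:3]2(C(F)(F)F)[CH2:9][C:1](=O)[O:5]2)cc1>>COC(=O)c1ccc([C:3](C(F)(F)F)=[O:5])cc1.O=[C:1]=[CH2:9]`

Read from left to right, both reactions drawn here are of one class: each is a [2+2] cycloreversion of a beta-lactone to a ketene and a carbonyl compound.

The single change between the two structures is the group on C3: an acetoxymethyl group in the acetoxymethyl member, a 4-(methoxycarbonyl)phenyl group in the 4-(methoxycarbonyl)phenyl member. The acetoxymethyl group links C3 through a methylene carbon to the oxygen of an acetate ester. The 4-(methoxycarbonyl)phenyl group is a benzene ring bonded to C3 through one ring carbon, with a methyl ester para to that bond. The rest of the drawing is shared. Each reactant holds a four-membered ring of C3, C9, C1 and O5: C9 is a methylene carbon, C1 is the carbonyl carbon with its exocyclic oxygen, and O5 is the ring oxygen that joins C1 to C3. C3 also carries a trifluoromethyl group, so it bears no hydrogen. In both reactions two ring bonds break, C9-C3 and O5-C1. C9-C1 rises to a double bond, and C3-O5 rises to a double bond. The changed group therefore stands directly on a reacting atom, C3, and none of its own bonds is among those that change. The fragment with C9 and C1 is ketene in both reactions. The fragment with C3 and O5 is a trifluoromethyl ketone, with C3 as its carbonyl carbon, and it keeps the group that distinguishes the member.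

The level B3LYP-D3(BJ)/def2-SVP and the gas phase apply to every barrier here; the geometries come from B3LYP-D3(BJ)/def2-SVP for both kinds of energy, the harmonic frequencies from the same level; the two barriers have the same kind of zero: the reactant at its lowest located minimum; no lower barrier is named where the two lie within 1.0 kcal/mol; for the free energies every molecule counts as an ideal gas at 1 atm and 298.15 K.

The acetoxymethyl member's barrier stands at 54.5 kcal/mol and the 4-(methoxycarbonyl)phenyl member's at 53.1 kcal/mol in electronic energy; the 4-(methoxycarbonyl)phenyl member's is the lower by 1.4 kcal/mol.

The acetoxymethyl member comes to a barrier of 51.0 kcal/mol in free energy, the 4-(methoxycarbonyl)phenyl member to one of 49.8 kcal/mol; the gap is 1.2 kcal/mol, and the lower barrier is the 4-(methoxycarbonyl)phenyl member's.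

The barriers move by -3.5 kcal/mol for the acetoxymethyl member and by -3.3 kcal/mol for the 4-(methoxycarbonyl)phenyl member between electronic energy and free energy; taken as the 4-(methoxycarbonyl)phenyl member's barrier less the acetoxymethyl member's, the gap is -1.4 kcal/mol in electronic energy and -1.2 kcal/mol in free energy, a move of 0.2 kcal/mol.

Among 170 counted pairs that 138 reactions of the class form, a barrier's move has a median size of 3.4 kcal/mol, a gap's move one of 0.5 kcal/mol, and eight of ten gaps move by no more than 0.8 kcal/mol; counted over the 129 pairs whose gap is called in electronic energy: the same order in free energy in 115, the other order in none, too close to call in 14; the count takes in this pair too.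

With a further pair of the class in view, carry the gap over from electronic energy to free energy unchanged and allow 0.8 kcal/mol, which covers eight cases of ten; a single barrier is another matter: its median move, 3.4 kcal/mol, is at least twice the gap's, 0.5 kcal/mol; these numbers leave aside how near the harmonic treatment comes to the truth.

For this pair the gap's move is 0.2 kcal/mol: within the 0.8 kcal/mol that covers eight cases of ten; the order of the two holds, with the 4-(methoxycarbonyl)phenyl member the lower in electronic energy as in free energy.

How often such an estimate holds was counted on some computed cases of the class; for further cases it may hold less often.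

On the same geometries the more reliable ωB97M-V/def2-TZVP gives electronic barriers of 54.3 kcal/mol for the acetoxymethyl member and 58.4 kcal/mol for the 4-(methoxycarbonyl)phenyl member. By those values the acetoxymethyl member has the lower barrier, the reverse of the order found above. In free energy, by the same corrections as above, they become 50.8 kcal/mol for the acetoxymethyl member and 55.1 kcal/mol for the 4-(methoxycarbonyl)phenyl member, so there the acetoxymethyl member has the lower barrier, the reverse of the order found above.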